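Note to self, for when I come back to this: one saddle point, several numbers called the barrier, so keep them apart.

In `Fc1cc(F)cc(/[CH:7]=[CH:1]/[CH2:8][B:5](F)F)c1>>Fc1cc(F)cc([C@@H:7]([B:5](F)F)[CH:1]=[CH2:8])c1`, B5-C7 forms and B5-C8 breaks. The step drawn here, read from left to right, is a 1,3-borotropic shift of an allylboron compound.

Reading the two sides: on the left, boron with its two fluorines hangs on the methylene carbon C8, while C7 carries the difluorophenyl ring and a double bond to C1. On the right, boron sits on C7, which also keeps the ring and its hydrogen, and C8 is a methylene end. C8-C1 rises to a double bond. C1-C7 drops to a single bond. C1 stays in the middle of the three-carbon unit, bonded to C7 and C8 on both sides, and boron travels from one end of that unit to the other. C7 is drawn as a stereocentre in the product.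

Open questions. How high is the saddle point between these two structures? From which minimum is that height counted? How far does the number move when the level changes and the geometries stay?

Before any energy, the convention for these notes: unless the sentence names something else, read every energy as electronic energy at ωB97M-V/def2-TZVP on geometries from B3LYP-D3(BJ)/def2-SVP in the gas phase and every barrier as measured from the reactant at its lowest located minimum. The calculation gives the step a barrier of 32.1 kcal/mol at ωB97M-V/def2-TZVP//B3LYP-D3(BJ)/def2-SVP in the gas phase, in electronic energy, above the reactant at its lowest located minimum.

Now the starting point. The count so far begins at the reactant minimum named in the convention. The path itself, traced from the saddle point back to the reactant side, ends in a minimum, and that minimum is a starting point of its own. Counted from it, the step has a barrier of 31.5 kcal/mol at ωB97M-V/def2-TZVP//B3LYP-D3(BJ)/def2-SVP in the gas phase, in electronic energy, above the minimum at the reactant end of the path.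

Next comes the level of theory, still on the one saddle point. With the saddle point and the minima on both sides kept as optimised at B3LYP-D3(BJ)/def2-SVP, the barrier in electronic energy above the reactant at its lowest located minimum in the gas phase comes to 33.0 kcal/mol at B3LYP-D3(BJ)/def2-SVP, 35.0 kcal/mol at B3LYP/6-31G(d), 33.1 kcal/mol at ωB97X-D/def2-TZVP and 32.1 kcal/mol at ωB97M-V/def2-TZVP. Two shifts against the geometry's own level go in the notes as well. For this saddle point, from B3LYP-D3(BJ)/def2-SVP to B3LYP/6-31G(d)//B3LYP-D3(BJ)/def2-SVP the barrier, counted from the reactant at its lowest located minimum, rises by 2.0 kcal/mol; both barriers are in electronic energy in the gas phase. On the same structures, from B3LYP-D3(BJ)/def2-SVP to ωB97X-D/def2-TZVP//B3LYP-D3(BJ)/def2-SVP the barrier, counted from the reactant at its lowest located minimum, moves by 0.1 kcal/mol: the two values count as about the same; both barriers are in electronic energy in the gas phase.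

Where does the step lead? The step has a reaction energy of 6.8 kcal/mol at B3LYP-D3(BJ)/def2-SVP in the gas phase, in electronic energy, between the minima at the two ends of the path. It also has a reaction energy of 5.2 kcal/mol at ωB97M-V/def2-TZVP//B3LYP-D3(BJ)/def2-SVP in the gas phase, in electronic energy, between the minima at the two ends of the path.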